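A: Faced with `C[C:8](C)([O:6][C:2](=[O:9])N[C@@H]1CCN(C1)c1c(c2c(c(c(C(O)=O)cn2C2CC2)=O)cc1)F)[CH3:7]>>C[C:8](C)=[CH2:7].c12ccc(c(F)c2n(C2CC2)cc(C(O)=O)c1=O)N1CC[C@H](C1)N[C:2]([OH:9])=[O:6]`, the forecaster thought of a strongly polarised transition state.

B: Name the step and its bonds.

A: Read left to right, the step is a loss of isobutene from a tert-butyl carbamate. In the reactant, C8 bears C7 and two further methyl groups, and O6 joins C8 to the carbamate carbon C2. Reading the two sides, O9-H7 forms, C8-O6 breaks and C7-H7 breaks. In the products, C8 and C7 share a double bond, C2-O6 has become a double bond, C2-O9 has become a single bond and O9 carries the former H7.

B: What was the polarity argument?

A: The forecaster reasoned that the tertiary centre C8 and its methyl groups would stabilise developing positive charge. It pictured something close to a tert-butyl cation paired with a carbamate anion. It argued that heterolysis of the carbon-oxygen bond should run ahead of proton transfer.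

B: What would that mean for C8-O6?

A: The forecaster expected that bond to be greatly stretched from its ion-pair character.

B: And H7?

A: The forecaster expected H7 to sit between C7 and O9 and to lean a little toward oxygen. It reasoned that the nascent carbamate would be strongly basic and the cationic methyl group acidic. O9-H7 should therefore remain clearly longer than a finished hydroxyl bond.

B: How high did it place the barrier, and on what argument?

A: The forecaster reasoned that the nitrogen lone pair would make O9 a better proton acceptor than the carbonyl oxygen of a plain ester. The barrier should then fall slightly below that of a simple tert-butyl ester. In the gas phase the separating charges should get no help, which would keep the barrier up.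

B: Now the calculation.

A: OrbMol v2 (a neural network potential) supplied the energies and structures. The potential was fitted to ωB97M-V with def2-TZVPD. Every electronic energy carries a correction from a small network taught on similar steps at the potential's target DFT level. Barriers count from the minimum on the reactant side, as gas-phase electronic energy.

B: What is the balance of the step?

A: Overall the step has an energy of reaction of 12.4 kcal/mol from start to end of the path, where the products lie together as one complex.

B: How high is the climb?

A: This step shows a barrier that comes to 42.9 kcal/mol; the blind guess of 41.0 kcal/mol for the barrier was 1.9 kcal/mol too low. The path started from one starting conformer.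

B: What do the carbamate carbon and the alkene carbons look like at the transition state?

A: The Wiberg bond orders were taken from GFN2-xTB. The computation shows C2-O9 with a bond order of 1.33 at the saddle point, O6-C2 with a bond order of 1.42 and C8-C7 with a bond order of 1.37.

B: Take the breaking bond to O6.

A: Its bond order gives C8-O6 with a bond order of 0.22. The optimised structures have a C8-O6 length of 1.46 Å in the path's first minimum and C8-O6 measuring 2.16 Å at the saddle point. The guess of 2.40 Å for C8-O6 proved 0.24 Å too long.

B: Then the carbon that gives up H7?

A: Computed geometries give C7-H7 of length 1.09 Å at the path's reactant end and C7-H7 measuring 1.27 Å at the saddle point. That bond carries C7-H7 with a bond order of 0.52.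

B: And the new bond to H7?

A: At the transition state there is O9-H7 with a bond order of 0.30. For its length, the computation shows an O9-H7 distance of 0.98 Å in the path's last minimum, beside O9-H7 at 1.38 Å in the transition state. The guess of 1.30 Å for O9-H7 was 0.08 Å too short. The guess that H7 would lean toward oxygen did not hold, as it sits nearer C7 at the saddle point. Electronic energies include no zero-point energy, and a hydrogen moves in this step.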